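`CC(C)[C:7]1=[C:9](C)[CH2:8][N:1]=[N:3][CH2:4]1`

An isopropyl group on C7 and a methyl group on C9 stand next to the methylene carbons C4 and C8, which carry the bonds to nitrogen, in the reaction `CC(C)[C:7]1=[C:9](C)[CH2:8][N:1]=[N:3][CH2:4]1>>CC(C)[C:7]([C:9](C)=[CH2:8])=[CH2:4].[N:3]#[N:1]`. As drawn, from left to right, this step is a retro-Diels-Alder loss of dinitrogen from a 3,6-dihydropyridazine to a diene. The reactant `C[C:9]1=[C:7](C(C)C)[CH2:4][N:3]=[N:1][CH2:8]1` is a six-membered ring of four carbon and two nitrogen atoms, with a carbon-carbon double bond between C7 and C9 and a nitrogen-nitrogen double bond between N1 and N3. C4 and C8 each bear two hydrogens and no further substituent. The two groups on the ring differ, so the two sides of the ring differ as drawn: C4 is attached to the isopropyl-bearing carbon and C8 to the methyl-bearing carbon. Two bonds break, C4-N3 and C8-N1, and the one molecule on the left becomes two on the right. N1 and N3 remain bonded to each other as dinitrogen `[N:3]#[N:1]`, and N1-N3 rises to a triple bond. The four carbons C4, C7, C9 and C8 make up the chain of the diene `[CH2:8]=[C:9](C)[C:7](=[CH2:4])C(C)C`, with C4 and C8 as its methylene ends. In that chain C4-C7 rises to a double bond, C9-C8 rises to a double bond, and C7-C9 drops to a single bond. No connection between two previously unbonded atoms appears on the product side. In this class one molecule becomes two; for both reaction energies the reactant side's energy is taken off the product side's: a difference between the separate, relaxed molecules of the two sides; energies, geometries and harmonic frequencies alike come from B3LYP-D3(BJ)/def2-SVP, gas phase; each species counts as an ideal gas at 1 atm, 298.15 K. The electronic reaction energy of this step, -27.7 kcal/mol, becomes -42.0 kcal/mol in free energy: the correction amounts to -14.3 kcal/mol. The entropy term alone comes to -11.8 kcal/mol: two molecules move and turn freely where one did, and what was vibration is now free motion; beside the entropy term stands -2.5 kcal/mol of zero-point energy and thermal enthalpy. Over all 8,144 computed steps in which one molecule becomes two, whatever their class, none larger than 24 non-hydrogen atoms, the middle one of the corrections is -15.1 kcal/mol; four in five stay between -17.1 kcal/mol and -13.3 kcal/mol; for a step whose class is not counted, that gives: electronic reaction energy less 15.1 kcal/mol, margin 2.0 kcal/mol. That margin comes from the steps counted, most of which lose a small molecule, and does not hold for every class: many steps that split a molecule take off about 18 kcal/mol. Narrowed to this class (345 counted steps) the median correction is -14.8 kcal/mol and four in five fall between -15.4 kcal/mol and -14.1 kcal/mol; the step told here stands inside that range. The class's rule gives a further step's reaction energy in free energy as its electronic reaction energy less 14.8 kcal/mol, give or take 0.7 kcal/mol (how far that range reaches from its median); the two margins come from how far the corrections scatter; the error of the level itself is in neither. For this step the coarser estimate is -42.8 kcal/mol, the computed value -42.0 kcal/mol: 0.8 kcal/mol away, inside the coarser rule's margin of 2.0 kcal/mol. By the class's rule the estimate is -27.7 kcal/mol less 14.8 kcal/mol, or -42.5 kcal/mol: a gap of 0.5 kcal/mol to the computed -42.0 kcal/mol, inside that rule's margin of 0.7 kcal/mol; here the class's rule comes nearer. With the geometries unchanged, a better level, ωB97M-V/def2-TZVP, gives this step an electronic reaction energy of -34.0 kcal/mol.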